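`C[C@@:7]12CC[C@@H:3]([CH:6]=[N:4]1)[N:5]=[N:2]2>>C[C:7]1=[N:4][CH:6]=[CH:3]CC1.[N:5]#[N:2]`

`CC(C)(C)[C@H]1C[C@@H:3]2[CH:6]=[N:4][C@@:7]1(C)[N:2]=[N:5]2>>CC(C)(C)[C@H]1C[CH:3]=[CH:6][N:4]=[C:7]1C.[N:5]#[N:2]`

The two reactions shown share their class: either one, taken from left to right as drawn, is a retro-Diels-Alder loss of dinitrogen from the bridged adduct of an azine and an alkene or allene.

Same in both: the left-hand side is one bridged bicyclic molecule, the right-hand side is two molecules, a six-membered ring and dinitrogen. On the left the bridgeheads are C3, which bears a hydrogen, and C7, which bears the methyl group. Three bridges join them: N5 and N2; C6 and N4; and two ring carbons. Gone on the right, for both members: C7-N2 and N5-C3, the two bonds that tie the nitrogen pair to the bridgeheads. New on the right: C7-N4 is a double bond, C3-C6 is a double bond, and N2-N5 is the triple bond of free dinitrogen. C6-N4, double on the left, is single on the right.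

The one thing that differs is a single group, on the ring carbon bonded to C7. The hydrogen member has a hydrogen there; the tert-butyl member has a tert-butyl group. Left-hand side: the group sits next to C7, on the two-carbon bridge. Right-hand side: it sits on that same ring carbon, next to C7, which now carries the double bond to N4.

Reactants and products keep their gas-phase structures, and the solvent model is applied to these in a single-point calculation; what is compared throughout is the electronic reaction energy at B3LYP-D3(BJ)/def2-SVP; two reaction energies within 1.0 kcal/mol of each other are too close to call; otherwise the more negative one is named as the lower; for both members the reaction energy is taken between the separate, relaxed molecules of the two sides, right-hand side less left-hand side.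

The reaction energies in the gas phase are -31.6 kcal/mol (the hydrogen member) and -32.8 kcal/mol (the tert-butyl member); the tert-butyl member's reaction energy is the lower of the two, by 1.2 kcal/mol.

The hydrogen member has a reaction energy of -30.1 kcal/mol in a conductor-like polarizable continuum model of toluene, the tert-butyl member one of -31.4 kcal/mol; the two differ by 1.3 kcal/mol, with the tert-butyl member the lower.

The tert-butyl member's reaction energy less the hydrogen member's equals the energy of an exchange on paper, in which the tert-butyl member's reaction runs forwards and the hydrogen member's backwards.

Putting the conductor-like model of toluene in place of the gas phase shifts the hydrogen member's reaction energy by +1.5 kcal/mol and the tert-butyl member's by +1.4 kcal/mol; the difference between the two changes by 0.1 kcal/mol, from -1.2 kcal/mol to -1.3 kcal/mol.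

For 416 counted pairs from 385 reactions of the class, this change of medium shifts a reaction energy by 1.3 kcal/mol and the difference within a pair by 0.2 kcal/mol, median sizes; in eight pairs out of ten the difference changes by at most 0.4 kcal/mol; 191 pairs can be ranked in the gas phase, and in the conductor-like model of toluene the ranking is unchanged in 179, reversed in none and lost, as too close, in 12; this pair was itself counted for the class.

In the case of one more pair from this class, take the difference in the conductor-like model of toluene to be its value in the gas phase: within 0.4 kcal/mol of that value eight times out of ten; the lower member stays the lower in 179 of 191 pairs that can be ranked; for a single reaction energy the median shift is 1.3 kcal/mol: at least twice a difference's 0.2 kcal/mol; agreement between the two settings is counted; the accuracy of the continuum model is a separate matter.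

Carried over unchanged, this pair's difference would be off by 0.1 kcal/mol, within the 0.4 kcal/mol allowed; in the gas phase as in the conductor-like model of toluene, the lower reaction energy belongs to the tert-butyl member.

How often such an estimate holds was counted on some computed cases of the class; for further cases it may hold less often.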